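The forecaster could see the structures, the bonds that change and what was asked. No number of the calculation was before it. The reaction as drawn is `[c:2]1(O)[cH:9][c:6]([O:5][C:8](C)([CH:1]=[CH2:7])C)nc(n1)Nc1nc2cc(ccc2c(n1)C)OC>>n1c(c2ccc(OC)cc2nc1NC1=N[C:6](=[O:5])[C@H:9]([C:2](=N1)O)[CH2:7][CH:1]=[C:8](C)C)C`.

What happens here is a Claisen shift of an allyl aryl ether.

What do the drawings show? The reactant carries a six-membered ring with two nitrogen atoms. On that ring O5 links C6 to C8, and C8 bears two methyl groups and the vinyl group made of C1 and C7. C9 lies between C6 and C2 and carries a hydrogen. Two bonds are redrawn outright: C7-C9 forms and C8-O5 breaks. In the same step O5-C6 rises to a double bond, C1-C8 becomes double, and C7-C1 drops to a single bond.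

How high should the barrier be? The forecaster reasoned that C8 is tertiary and that the breaking bond would be weak. It thought that the allyl fragment could carry cationic character, helped by the two methyl groups. The forecaster argued that O5 would tolerate developing negative charge on its electron-poor ring. It expected C9 to act as the nucleophilic position of the ring. Against this, the forecaster reasoned that nothing around the molecule would stabilize separated charge. It also expected the bond reorganization to be considerable. The forecaster concluded that the barrier would lie clearly below that of a plain allyl phenyl ether.

How long should the two bonds be at the transition state? The forecaster pictured a dissociative transition state. It expected the tertiary C8-O5 bond to be well stretched. It expected C7-C9 to be long, with little carbon-carbon bonding at an early transition state.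

How high does the barrier lie?

The source of both geometries and energies is OrbMol v2, which is a neural network potential.

Energies are gas-phase electronic energy, measured from the minimum at the start of the path, where nothing else is named. For the step as a whole, the computed minima show a reaction energy of 3.6 kcal/mol, from one end of the path to the other. The step has to clear a 35.1 kcal/mol barrier. The blind guess of 27.0 kcal/mol for the barrier lies 8.1 kcal/mol under the calculated value. The path was traced from a single initial conformer.

How far have the bonds changed at the saddle point? Bond orders are Wiberg values, from GFN2-xTB. Around C6 and C9 the structure shows an O5-C6 bond order of 1.45 at the transition state, a C6-C9 bond order of 1.19 and a C9-C2 bond order of 1.23. The allyl fragment shows a C1-C8 bond order of 1.36 and a C7-C1 bond order of 1.54. The two redrawn bonds show a C7-C9 bond order of 0.29 and a C8-O5 bond order of 0.26.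

What are the lengths of the breaking bond? The optimised structures have C8-O5 at 1.46 Å at the path's start and C8-O5 measuring 2.12 Å in the transition structure. The forecast of 2.28 Å for C8-O5 is 0.16 Å longer than the calculated value.

And the new bond? The computed structures have a C7-C9 distance of 1.56 Å at the path's end and C7-C9 measuring 2.25 Å at the transition state. The guess of 2.40 Å for C7-C9 is 0.15 Å longer than the calculated value. The potential approximates ωB97M-V/def2-TZVPD. A shift fitted to DFT on steps of this kind lowered the energy of the saddle point by three tenths of a kcal/mol.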